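`COC(=O)[C:6](C#N)=[N+:4]=[N-:8].C/[N:7]=[CH:3]/CC(F)F`

On C6 of the diazo compound `COC(=O)[C:6](C#N)=[N+:4]=[N-:8]` sit two groups, a methyl ester group and a cyano group. C6 is drawn with a double bond to N4, which carries a formal positive charge and is bound in turn to the terminal N8, which carries a formal negative charge. In the imine `C/[N:7]=[CH:3]/CC(F)F`, N7 bears a methyl group, and C3 bears one hydrogen and a methylene group. That methylene group is joined to a carbon with two fluorine atoms and one hydrogen. The product as drawn is `COC(=O)[C@:6]1(C#N)[N:4]=[N:8][N:7](C)[C@@H:3]1CC(F)F`. The step drawn here, read from left to right, is a 1,3-dipolar cycloaddition of a diazo compound to an imine.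

Three atoms of the diazo compound take part, C6, N4 and N8, and two of the imine, C3 and N7. Two bonds form between the molecules. C6-C3 forms between the diazo carbon and the imine carbon, and N8-N7 forms between the terminal nitrogen and the imine nitrogen. C6-N4 drops to a single bond, and C3-N7 drops to a single bond. N4-N8 is drawn as a double bond on both sides of the arrow. The ester group, the cyano group and the fluorine-bearing chain keep all their bonds as drawn, and the product holds every atom of both molecules. In the calculated transition state the reacting atoms form a ring of five atoms, with the ester carbonyl group turned s-cis to the reacting C6-N4 double bond.

New in the product is a five-membered ring of C6, N4, N8, N7 and C3, drawn with no formal charge. C6 now bears the ester group, the cyano group, N4 and C3. C3 bears its hydrogen, the methylene group, C6 and N7, and N7 bears its methyl group, C3 and N8. C6 and C3 are stereocentres, each drawn with a defined configuration.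

Both barriers count from the separated molecules, at B3LYP-D3(BJ)/def2-SVP, with geometries and harmonic frequencies of that level, as ideal gases at 298.15 K and 1 atm each; in this class two molecules meet at the saddle point. The Gibbs free energy of activation is the electronic barrier plus the changes in zero-point energy and thermal enthalpy, plus the entropy term, which is minus the temperature times the change in entropy. A correction of +15.2 kcal/mol leads from 20.4 kcal/mol in electronic energy to 35.6 kcal/mol in free energy. The entropy term alone comes to +14.6 kcal/mol: at the saddle point two molecules move as one unit, and free motion has turned into vibration. Over 54 counted reactions of the class: a median of +14.7 kcal/mol, +13.8 kcal/mol to +15.8 kcal/mol for four in five; here it lies inside that range. A margin of 1.1 kcal/mol around the electronic barrier plus 14.7 kcal/mol took in at least four in five of these reactions: keep it for a further reaction. For this reaction the sum is 35.1 kcal/mol, the computed barrier 35.6 kcal/mol: a gap of 0.5 kcal/mol, inside the margin.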